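What happens to the bonds in `C[O:3][C:5][CH2:4]c1ccco1>>C[O:3]/[CH:5]=[CH:4]\c1ccco1`, and what margin do I keep on a further reaction of this class?

Let us take it slowly, beginning with the two bonds at stake: H4-C5 has to be made, and H4-C4 has to be broken. The step drawn here, read from left to right, is a 1,2-shift of hydrogen in a singlet carbene.

Now read the left-hand structure atom by atom. C5 is the carbene carbon. As drawn, it carries two bonds, one to O3 and one to C4, and it bears no hydrogen. O3 links C5 to a methyl group, so a methoxy group stands on the carbene carbon. C4 is the neighbouring carbon. It bears two hydrogens, the named H4 and a second one with no label, and its remaining bond goes to a furan ring. That ring has five atoms, four carbons and one oxygen, and C4 is attached to a ring carbon next to the ring oxygen. The ring atoms carry no labels, and no ring bond stands among the bonds that change. The methyl group carries no label either.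

So the reacting atoms are C4, C5 and the hydrogen H4 between them, and the unnamed hydrogen on C4 takes no part in any listed bond change. One bond to hydrogen forms and one breaks, both at neighbouring carbons.

In the product, C4-C5 rises to a double bond. C5 now bears the former H4 and the methoxy group, and C4 bears its one remaining hydrogen and the furan ring. As drawn, the methoxy group and the furan ring stand on the same side of the new double bond.

In this class one molecule passes through the saddle point; level, geometries and harmonic frequencies: B3LYP-D3(BJ)/def2-SVP; an ideal gas, 298.15 K, 1 atm; barriers count from the reactant at its lowest located minimum. From electronic to Gibbs free energy a barrier adds three changes: zero-point energy, thermal enthalpy, and entropy times minus the temperature. The barrier goes from 16.6 kcal/mol in electronic energy to 15.5 kcal/mol in free energy: by -1.1 kcal/mol. 117 reactions counted for the class: a median correction of -1.6 kcal/mol, four in five between -2.6 kcal/mol and -0.8 kcal/mol; here it lies inside that range. What to try on a further reaction of the class: take off 1.6 kcal/mol, allow a margin of 1.0 kcal/mol; at least four cases in five stayed inside that. Here: 15.0 kcal/mol with the median correction, 15.5 kcal/mol by the calculation: 0.5 kcal/mol apart, inside the margin.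

How often such an estimate holds was counted on some computed cases of the class; for further cases it may hold less often.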